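Start with me at the reactant end of the path, where you have one open chain and every bond still stands as drawn: `FC(F)(F)/[C:4]([CH:5]=[CH2:8])=[CH:6]\COC/[CH:7]=[CH:3]/C(F)(F)F`. Here is the whole step: `FC(F)(F)/[C:4]([CH:5]=[CH2:8])=[CH:6]\COC/[CH:7]=[CH:3]/C(F)(F)F>>FC(F)(F)[C:4]1=[CH:5][CH2:8][C@H:3](C(F)(F)F)[C@H:7]2COC[C@@H:6]12`. The step drawn here, read from left to right, is an intramolecular Diels-Alder reaction.

Which atoms do you need? Read along the chain. C8 is a terminal methylene carbon, double-bonded to C5. C5 is joined to C4, which bears a trifluoromethyl group, and C4 is double-bonded to C6. So C8, C5, C4 and C6 make up a conjugated run of four carbons. From C6 a tether of methylene, oxygen and methylene runs to C7, and C7 is double-bonded to C3, which carries another trifluoromethyl group.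

Now set the product beside it: `FC(F)(F)[C:4]1=[CH:5][CH2:8][C@H:3](C(F)(F)F)[C@H:7]2COC[C@@H:6]12`. You can count two rings in it: one of six carbons, and one of five atoms that holds the oxygen. No atom leaves the chain, so the product is an isomer of the reactant. Two bonds form, C8-C3 and C6-C7. Notice which ends meet: C8, at one end of the run, bonds to C3, and C6, at the other end, bonds to C7, the alkene carbon on the tether side. C5-C4 rises to a double bond, and C8-C5, C4-C6 and C3-C7 each drop to a single bond. The transition state of this path has a cis ring fusion.

Two conventions for all that comes next. What follows is electronic energy at B3LYP-D3(BJ)/def2-SVP in the gas phase wherever nothing else is named, with each barrier counted from the minimum at the reactant end of the path. Bond orders are Wiberg bond orders in the IAO basis and charges are IAO charges.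

Take the atom pairs C8 and C3, and C6 and C7, and keep your eye on them. 26% into the stretch of the path in which the bonds change, the electronic energy at B3LYP-D3(BJ)/def2-SVP in the gas phase stands at 15.3 kcal/mol above the minimum at the reactant end of the path; C8-C3 is 2.54 Å long (bond order 0.14), C6-C7 is 2.45 Å long (0.14).

Where does the transition state lie? The transition state comes at 44% of the stretch of the path in which the bonds change. Judged by how far the bond changes have come at the transition state, 32% on average (under 40% early, over 60% late), the transition state is early; the per cent of the stretch says where it lies on the way, which is another measure.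

How high does it stand? The calculation gives a barrier in electronic energy above the minimum at the reactant end of the path at B3LYP-D3(BJ)/def2-SVP in the gas phase that comes to 18.0 kcal/mol. Right beside it stands a barrier in electronic energy above the minimum at the reactant end of the path at ωB97M-V/def2-TZVP//B3LYP-D3(BJ)/def2-SVP in the gas phase that comes to 23.0 kcal/mol.

Which of the two new bonds has come further at that saddle point? C8-C3 and C6-C7 are about equally far along at the transition state.

And do C8-C3 and C6-C7 change one after the other, or together? Along the path C8-C3 and C6-C7 change together. C8-C3 is half changed at 55% of the stretch of the path in which the bonds change, and C6-C7 is half changed at 56% of that stretch. The path runs in one stage.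

Now look again at C8-C3 and C6-C7. 75% into the stretch of the path in which the bonds change, the electronic energy at B3LYP-D3(BJ)/def2-SVP in the gas phase stands at 1.0 kcal/mol above the minimum at the reactant end of the path; C8-C3 is 1.94 Å long (bond order 0.78), C6-C7 is 1.92 Å long (0.76). At 75% of that stretch the path is not yet at its end: the energy there lies 45.8 kcal/mol above the minimum at the product end of the path. The whole step comes out with a -44.8 kcal/mol reaction energy in electronic energy between the minima at the two ends of the path at B3LYP-D3(BJ)/def2-SVP in the gas phase.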